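`CS[C@H]1[C@H](C)[C@@:6]2(C)[N:8]=[CH:2][C@@H:4]1[N:9]=[N:5]2>>CS[C@H]1[C@H](C)[C:6](C)=[N:8][CH:2]=[CH:4]1.[N:9]#[N:5]`

`C[C@@H]1[C@@H](C)[C@H:4]2[CH:2]=[N:8][C@:6]1(C)[N:5]=[N:9]2>>C[C@@H]1[C@@H](C)[CH:4]=[CH:2][N:8]=[C:6]1C.[N:9]#[N:5]`

The two reactions drawn here belong to one class: read from left to right, each is a retro-Diels-Alder loss of dinitrogen from the bridged adduct of an azine and an alkene or allene.

Single change between the two: the methylthio member has a methylthio group on the unlabelled ring carbon bonded to C4, and the methyl member has a methyl group on that carbon. Connectivity is otherwise the same. Each reactant is a bridged bicycle with C6 and C4 as bridgeheads, joined by three two-atom bridges: N8 and C2 with a double bond between them, N5 and N9 with a double bond between them, and two unlabelled ring carbons. C6 carries a methyl group, and so does the unlabelled ring carbon bonded to C6. For both members, two bonds break, C6-N5 and N9-C4, and no bond forms between atoms that start out unbonded. N5-N9 rises to a triple bond, C6-N8 and C4-C2 each rise to a double bond, and C2-N8 drops to a single bond. The changed group is on no reacting atom: its carbon is next to C4, which loses a bond. N5 and N9 leave as dinitrogen. The other product has a six-membered ring with one nitrogen and two double bonds, and it keeps the methylthio or methyl group.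

A gap is called only where it is larger than 1.0 kcal/mol; both members' barriers are counted from the reactant at its lowest located minimum; the level and the medium stay the same throughout: B3LYP-D3(BJ)/def2-SVP, in the gas phase; no structure is optimised anew for the other kind of energy: geometries and harmonic frequencies are those of B3LYP-D3(BJ)/def2-SVP; a free energy here means 298.15 K and an ideal gas at 1 atm for every molecule.

The barriers in electronic energy are 5.9 kcal/mol for the methylthio member and 7.2 kcal/mol for the methyl member; between the two lies a gap of 1.3 kcal/mol, the methylthio member being the lower.

The methylthio member's barrier stands at 4.3 kcal/mol and the methyl member's at 5.1 kcal/mol in free energy; at 0.8 kcal/mol apart the two are too close to call.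

From electronic energy to free energy the methylthio member's barrier moves by -1.6 kcal/mol and the methyl member's by -2.1 kcal/mol: the gap (the methyl member's barrier less the methylthio member's) goes from +1.3 kcal/mol to +0.8 kcal/mol and so moves by 0.5 kcal/mol.

Over 416 counted pairs, made of 385 reactions of this class, the same change of the kind of energy moves a barrier by 2.2 kcal/mol in the median and a pair's gap by 0.1 kcal/mol, sizes without sign; eight of ten gaps move by 0.3 kcal/mol or less; the order that is called in electronic energy, in 71 pairs, stands in free energy in 44, is turned round in none and is too close to call in 27; this pair is one of those counted.

For a further pair of this class, the gap in free energy is estimated as the gap in electronic energy, plus or minus 0.3 kcal/mol in eight cases of ten; a single barrier is another matter: its median move, 2.2 kcal/mol, is at least twice the gap's, 0.1 kcal/mol; these numbers leave aside how near the harmonic treatment comes to the truth.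

With 0.5 kcal/mol, the move of this pair's gap lies beyond the allowance of 0.3 kcal/mol; the pair's order, called in electronic energy, comes too close to call in free energy.

How often such an estimate holds was counted on some computed cases of the class; for further cases it may hold less often.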